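The forecaster could see the two drawn structures, the list of bonds that change, and the level and medium; no number of the calculation was visible to it. The reactant `[H]/N=[CH:3]/[CH:9]1[C:4](=O)[C:6]1(C)O` is a three-membered ring made of C9, C4 and C6. C4 is the carbonyl carbon of that ring, C6 bears a methyl and a hydroxyl group, and C9 bears the imine carbon C3. In the product `[H]/N=[CH:3]/[C:6](C)(O)[CH:9]=[C:4]=O` the ring is gone. C6-C4 breaks, C9-C3 breaks and C6-C3 forms, so that the imine carbon stands on C6 in the product, beside the methyl and the hydroxyl group. C9 and C4 are the two carbons of a ketene unit there. The four reacting atoms C3, C9, C4 and C6 make up a ring of four at the transition state.

The forecaster reasoned that three bonds would have to change at once around a small carbon framework, with C3 bridging between C9 and C6. It reasoned that a migration of this kind should be costly. The forecaster thought that the hydroxyl group on C6 could give some push and that the imine on C3 could take up some electron density, but it judged that neither would make the step cheap. From this it came to its guess for the barrier. On the geometry, the forecaster mistook C6-C4 for the weakest bond of the ring, which in a cyclopropanone is the one opposite the carbonyl, here C6-C9; it assumed that C6-C4 would give way first, so it expected this bond to be strongly stretched at the transition state. It expected C9-C3 to be stretched as well but to keep more of its bonding, with C3 pictured between its old and its new partner. The forecaster argued that bond breaking would be advanced while the new bonds would be only partly made, and it concluded that the transition state would be central.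

The geometry comes next. The saddle point of the calculation shows C6-C3 at 1.71 Å and C6-C4 at 1.55 Å and C9-C3 at 1.74 Å at the transition state. Of the two breaking bonds, C6-C4 at the transition state, 1.55 Å, is shorter than C9-C3, 1.74 Å. For what follows, the bond orders are of Wiberg's kind, in the IAO basis and the charges are IAO charges, at B3LYP-D3(BJ)/def2-SVP on the data set's geometries. The calculation gives a bond order of 0.66 for C6-C3 at the transition state, a bond order of 0.80 for C6-C4 and a bond order of 0.62 for C9-C3. The guess that C9-C3 would keep more of its bonding than C6-C4 does not hold. The bond between the two ketene carbons has a bond order of 1.25 for C9-C4. On how far each bond has come: C6-C3 stands at 69% of its change in bond order, and C9-C3 stands at 41% of its change in bond order. For the ring bond, C6-C4 stands at 15% of its change in bond order. The guess that bond breaking would be ahead of bond making does not hold: C6-C3 has come further than either breaking bond. Over the set, the three forming and breaking bonds have made 41% of their change in bond order on average, and the calculation gives a synchronicity of 0.67 at the transition state. The charges at the two ends of the ring bond are a charge of 0.25 e on C6 at the transition state and a charge of 0.32 e on C4.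

The energies need a convention: barriers are counted from the reactant as the data set optimised it on its own; unless something else is named they are given in electronic energy, in the gas phase, at B3LYP-D3/TZVP. Bond orders and charges are ours, at B3LYP-D3(BJ)/def2-SVP on the geometries of the RGD1 data set; the energies are that set's own, at B3LYP-D3/TZVP; the set assigned the saddle point to this reaction with a trained classifier, and it reports no path followed from it at a DFT level. The calculation gives a barrier in electronic energy at B3LYP-D3/TZVP in the gas phase (above the reactant as the data set optimised it on its own) that comes to 62.8 kcal/mol. Between the two sides it gives a reaction energy of -26.2 kcal/mol in electronic energy at B3LYP-D3/TZVP in the gas phase (between the molecules of the two sides, each as the data set optimised it on its own). For the back reaction it gives a reverse barrier of 89.0 kcal/mol in electronic energy at B3LYP-D3/TZVP in the gas phase (above the product as the data set optimised it on its own).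

The verdicts can now be placed item by item. On the barrier: the blind forecast of 40.0 kcal/mol for the barrier in electronic energy at B3LYP-D3/TZVP in the gas phase (above the reactant as the data set optimised it on its own) was 22.8 kcal/mol too low. On the ring bond: the blind forecast of 2.15 Å for C6-C4 at the transition state was 0.60 Å too long. On the bond from C9 to the imine carbon: the forecast of 1.95 Å for C9-C3 was 0.21 Å too long. On the position of the saddle point: the blind forecast that the transition state would be central holds: the saddle point is central.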